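`C/[C:6](C1OCCO1)=[S+:9]\[O-:1].FC(F)(F)[C:8]#[CH:3]>>C[C@@:6]1(C2OCCO2)[S:9][O:1][CH:3]=[C:8]1C(F)(F)F`

`COC(OC)/[C:6](C)=[S+:9]/[O-:1].FC(F)(F)[C:8]#[CH:3]>>COC(OC)[C@:6]1(C)[S:9][O:1][CH:3]=[C:8]1C(F)(F)F`

The pair shown is made of two reactions of a single class: each time, from left to right as drawn, a 1,3-dipolar cycloaddition of a sulfine (a thiocarbonyl oxide) to an alkyne.

In both reactions the left-hand side holds two molecules, and one of them is the same alkyne: C8 and C3 are joined by a triple bond, C8 carries the trifluoromethyl group and C3 carries a hydrogen. The other molecule is in each case a sulfine in which C6 is doubly bonded to S9, S9 carries a positive formal charge, and O1, singly bonded to S9, carries a negative one; C6 also bears a methyl group. The right-hand side of each reaction holds one molecule, with a ring of five atoms running C6, S9, O1, C3, C8 and back to C6. Two bonds form, the same in both members: C6-C8 and O1-C3. The C6-S9 double bond drops to a single bond, and C8-C3 is a double bond on the right-hand side. The formal charges on S9 and O1 are gone. The one group that is changed stands on C6. In the 1,3-dioxolan-2-yl member it is a saturated ring of five atoms, two of them oxygen, attached to C6 through the carbon between those oxygens. In the dimethoxymethyl member it is a carbon carrying two methoxy groups and a hydrogen, attached to C6 through that carbon. On both sides of each reaction this group is bonded directly to C6, an atom whose bonds change.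

Neither the kind of energy nor the medium changes: each number is an electronic reaction energy in the gas phase; for both members the reaction energy is taken between the separate, relaxed molecules of the two sides, right-hand side less left-hand side; structures are not part of the comparison: reactants and products are those optimised at B3LYP-D3(BJ)/def2-SVP for both levels; a difference of 1.0 kcal/mol or less is too close to call; above that, the lower reaction energy is the more negative or less positive one.

The 1,3-dioxolan-2-yl member has a reaction energy of -73.1 kcal/mol at B3LYP-D3(BJ)/def2-SVP, the dimethoxymethyl member one of -70.9 kcal/mol; the 1,3-dioxolan-2-yl member's reaction energy is the lower of the two, by 2.2 kcal/mol.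

At ωB97M-V/def2-TZVP the reaction energy of the 1,3-dioxolan-2-yl member is -60.2 kcal/mol and that of the dimethoxymethyl member -58.1 kcal/mol; the 1,3-dioxolan-2-yl member's reaction energy is the lower of the two, by 2.1 kcal/mol.

The dimethoxymethyl member's reaction energy less the 1,3-dioxolan-2-yl member's equals the energy of an exchange on paper, in which the dimethoxymethyl member's reaction runs forwards and the 1,3-dioxolan-2-yl member's backwards.

On going from B3LYP-D3(BJ)/def2-SVP to ωB97M-V/def2-TZVP the reaction energy of the 1,3-dioxolan-2-yl member shifts by +12.9 kcal/mol, the one of the dimethoxymethyl member by +12.8 kcal/mol: the difference goes from +2.2 kcal/mol to +2.1 kcal/mol, a change of 0.1 kcal/mol.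

For 617 counted pairs from 500 reactions of the class, 0.6 kcal/mol is the median size of a difference's change, 11.7 kcal/mol that of a reaction energy's shift; in eight pairs out of ten the change is 1.9 kcal/mol or less; for the 470 pairs that can be ranked at B3LYP-D3(BJ)/def2-SVP, the ranking at ωB97M-V/def2-TZVP is the same in 400, reversed in none and too close to call in 70; the pairs counted for the class include this pair.

In the case of one more pair from this class, take the difference at ωB97M-V/def2-TZVP to be its value at B3LYP-D3(BJ)/def2-SVP: within 1.9 kcal/mol of that value eight times out of ten; in 400 of the 470 ranked pairs the lower member stays the same; for a single reaction energy the median shift is 11.7 kcal/mol: at least twice a difference's 0.6 kcal/mol; whether either level is right in itself, these counts do not say.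

The rule, applied to this pair, misses by 0.1 kcal/mol, within the 1.9 kcal/mol allowed; the ranking is the same both times: the 1,3-dioxolan-2-yl member lies lower at B3LYP-D3(BJ)/def2-SVP and at ωB97M-V/def2-TZVP.

How often such an estimate holds was counted on some computed cases of the class; for further cases it may hold less often.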